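`C[C:6]1(C)[CH:2]=[CH:4][C:1]([N+](=O)[O-])=[CH:7][S:8]1`

You have two methyl groups on C6, right beside S8, and a nitro group on C1, right beside C7, in this ring: `C[C:6]1(C)[CH:2]=[CH:4][C:1]([N+](=O)[O-])=[CH:7][S:8]1>>C[C:6](C)=[CH:2]/[CH:4]=[C:1](/[N+](=O)[O-])[CH:7]=[S:8]`. The step drawn here, read from left to right, is a six-electron ring opening of a 2H-thiopyran, in which the bond from sulfur to the saturated ring carbon breaks, to an open-chain thiocarbonyl compound with a cis middle double bond. What makes up the ring of the reactant? Six atoms: S8, C6, C2, C4, C1 and C7, with double bonds at C2-C4 and C1-C7. And what sits on each of them? The four bonds of C6 go to S8, C2 and the two methyl groups. C2, C4 and C7 carry one hydrogen each, and S8 has just its two ring neighbours, C6 and C7. The nitro group is attached to C1 through its nitrogen, which carries a formal plus charge, with a formal minus charge on one oxygen. Now, which bonds change? S8-C6 breaks, and the ring opens to a chain. S8-C7 rises to a double bond, which makes the thiocarbonyl end. C6-C2 rises to a double bond, and C6 now bears its methyl groups at the other end of the chain. C4-C1 rises to a double bond, with the nitro group on C1. C2-C4 drops to a single bond, and C1-C7 drops to a single bond. Gas phase, electronic energies, barriers from the reactant at its lowest located minimum; the geometries come from B3LYP-D3(BJ)/def2-SVP. This step's barrier reads 22.2 kcal/mol at B3LYP-D3(BJ)/def2-SVP and 30.0 kcal/mol at ωB97M-V/def2-TZVP, a move by +7.8 kcal/mol. Of its class 290 steps are computed alike: for them that move has a median of +8.0 kcal/mol, and eight of ten lie between +7.2 kcal/mol and +8.5 kcal/mol: this step lies inside that span. The barrier at ωB97M-V/def2-TZVP of a next step computed alike is estimated by its barrier at B3LYP-D3(BJ)/def2-SVP with the class's median added, give or take 0.8 kcal/mol: it held in eight of ten or more of these steps. If nothing is added, this step's barrier at B3LYP-D3(BJ)/def2-SVP is 7.8 kcal/mol off the one at ωB97M-V/def2-TZVP; with the median added the sum reads 30.2 kcal/mol and misses by 0.2 kcal/mol: within the allowance. This step belongs to the 290 steps counted.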